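In the nitrone `C/[CH:3]=[N+:1](/C)[O-:7]`, C3 bears a methyl group and one hydrogen, N1 bears a methyl group and the formal positive charge, and O7 bears the formal negative charge with no further substituent. In the alkene `CCC[C:5](C)=[CH2:8]`, C8 is a methylene end with two hydrogens, and its neighbour C5 bears a methyl group and a propyl chain. Taken as a whole, the step reads `C/[CH:3]=[N+:1](/C)[O-:7].CCC[C:5](C)=[CH2:8]>>CCC[C@:5]1(C)[O:7][N:1](C)[C@H:3](C)[CH2:8]1`. As drawn, from left to right, this step is a 1,3-dipolar cycloaddition of a nitrone to an alkene. Two bonds form. C3-C8 forms between the nitrone carbon and the methylene end, and O7-C5 forms between the nitrone oxygen and the alkene carbon that bears the two alkyl groups. As drawn, C3-N1 drops to a single bond, and C8-C5 drops to a single bond. The drawn product `CCC[C@:5]1(C)[O:7][N:1](C)[C@H:3](C)[CH2:8]1` is a five-membered ring that runs O7, N1, C3, C8, C5 and back to O7; N1 keeps its methyl group, C3 keeps its methyl group and its hydrogen, and C5 keeps both the methyl group and the propyl chain. The formal charges of the nitrone are gone from this ring. The transition state in the calculation is the endo one, with methyl as the reference group on the alkene, and the reacting atoms there form a ring of five atoms.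

Throughout, unless something else is named, barriers are counted from the complex of the two partners and given in electronic energy, in the gas phase, at B3LYP-D3(BJ)/def2-SVP. Here, by bond order is meant the Wiberg bond order in the IAO basis. How long are C3-C8 and O7-C5 at a point on the climb, and what energy goes with them? At 24% of the stretch of the path in which the bonds change, the electronic energy at B3LYP-D3(BJ)/def2-SVP in the gas phase is 13.7 kcal/mol above the complex of the two partners, with C3-C8 at 2.48 Å (bond order 0.14), O7-C5 at 2.38 Å (0.12). Where does the transition state lie? The transition state lies at 46% of the stretch of the path in which the bonds change. How high does it stand? The calculation arrives at a barrier of 18.3 kcal/mol above the complex of the two partners, in electronic energy at B3LYP-D3(BJ)/def2-SVP in the gas phase. Beside it stands a barrier of 21.6 kcal/mol above the complex of the two partners, in electronic energy at ωB97M-V/def2-TZVP//B3LYP-D3(BJ)/def2-SVP in the gas phase. How far have the two forming bonds come at that point? At the transition state the two forming bonds stand, on average, at 37% of their change in bond order; under 40% counts as early and over 60% as late, so it is early; the per cent of the stretch measures something else, the place on the way. The path runs in one stage. Beyond the transition state, the bonds to look at are again C3-C8 and O7-C5. At 99% of the stretch of the path in which the bonds change, the electronic energy at B3LYP-D3(BJ)/def2-SVP in the gas phase is 12.9 kcal/mol below the complex of the two partners, with C3-C8 at 1.58 Å (bond order 0.96), O7-C5 at 1.61 Å (0.83). At 99% of that stretch the path is not yet at its end: the energy there lies 7.0 kcal/mol above the minimum at the product end of the path. The step has a -19.9 kcal/mol reaction energy between the minima at the two ends of the path, in electronic energy at B3LYP-D3(BJ)/def2-SVP in the gas phase.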